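We start with what the forecaster saw: the structures, the bonds that change, the level, the medium and what was asked. It saw no number from the calculation. Let us put the step on the board: `c1c(c(ccc1)[C@@H](N)c1c(ccc(Cl)c1)-n1c(nnc1C)C[N:8](C)C)Cl.[CH3:5][Br:2]>>c1ccc(c(c1)Cl)[C@@H](N)c1cc(ccc1-n1c(C[N+:8](C)([CH3:5])C)nnc1C)Cl.[Br-:2]`.

As drawn, the step is a halide displacement at carbon by a tertiary amine.

Let us read the drawing. N8 carries two methyl groups and a methylene group, and that methylene links it to the triazole ring. C5 is the carbon of the bromomethane and bears three hydrogens and Br2. The N8-C5 bond forms and the C5-Br2 bond breaks. On the product side N8 bears four carbons and a positive charge, and bromide stands apart as an ion. The two chlorinated aryl rings and the primary amine are drawn alike on both sides.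

Now we retell the forecast. The forecaster reasoned that nothing would ease the developing charges from outside, and it concluded that separating them would cost much energy. Bromide should be a good leaving group, and the weak carbon-bromine bond should lower that cost too. The forecaster thought N8 would be a strong nucleophile that would stabilise positive charge well. It also reasoned that the large substrate could respond to the growing ion pair. The forecaster expected the triazole beside N8 to work the other way and reduce its basicity somewhat. The forecaster judged that these effects would net out at one figure for the barrier. For the geometry it expected C5-Br2 to be stretched well beyond its normal length, and it expected N8-C5 to be fairly advanced. It guessed one figure for each bond as well.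

We turn to the calculation. Behind both energies and geometries stands the neural network potential OrbMol v2. Barriers count from the isolated molecules, in gas-phase electronic energy, except where stated.

We take the height of the step first. This step carries a barrier of 20.0 kcal/mol. The blind guess of 11.0 kcal/mol for the barrier was 9.0 kcal/mol too low. The path started from one starting conformer.

Before we look at the bonds, a word on our measures: bond orders (Wiberg) and charges were taken from GFN2-xTB. What of the charge on each partner? The substrate has given up charge at the transition state, and the bromomethane has taken up charge at the saddle point. The saddle point also shows a bond order of 0.34 for N8-C5 in the transition state and a bond order of 0.60 for C5-Br2.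

Now the lengths, beginning with the bond that breaks. The calculation yields C5-Br2 at 1.94 Å at the path's reactant end, and the optimised structure of the saddle point has C5-Br2 of length 2.42 Å at the saddle. The forecast of 2.45 Å for C5-Br2 turned out 0.03 Å too long.

We go on to the bond that forms. Here we write down N8-C5 measuring 1.49 Å at the product end, and beside it N8-C5 measuring 1.99 Å in the transition state. The guess of 2.05 Å for N8-C5 proved 0.06 Å too long. The potential approximates ωB97M-V/def2-TZVPD.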